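`CC[C@@H]1[C@@H](C(=O)OC)[C@H:3]2[CH:2]=[N:6][C@:9]1(C)[N:4]=[N:8]2`

C9-N4 and N8-C3 are the two bonds that have to break in `CC[C@@H]1[C@@H](C(=O)OC)[C@H:3]2[CH:2]=[N:6][C@:9]1(C)[N:4]=[N:8]2>>CC[C@@H]1[C@@H](C(=O)OC)[CH:3]=[CH:2][N:6]=[C:9]1C.[N:8]#[N:4]`. Both tie a bridge of two nitrogen atoms to the ring. C9 carries the methyl group and C3 carries a hydrogen, so the bridge is held by two differently substituted carbons. The bridge leaves as `[N:8]#[N:4]`, and N4-N8 goes from the double bond drawn on the left to a triple bond. In the remaining ring, `CC[C@H]1[C:9](C)=[N:6][CH:2]=[CH:3][C@@H]1C(=O)OC`, C9-N6 rises to a double bond, C3-C2 rises to a double bond and C2-N6 drops to a single bond. The ethyl and ester groups stay on their carbons.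

The step drawn here, read from left to right, is a retro-Diels-Alder loss of dinitrogen from the bicyclic adduct of an azine and an alkene.

Three questions stay open. How high is the saddle point between these structures? How far does that height move when the structures stay as they are and the energy is taken at other levels? What does a surrounding solvent do to it?

Start with the height. Barriers are counted from the reactant at its lowest located minimum; unless something else is named they are given in electronic energy, in the gas phase, at ωB97M-V/def2-TZVP//B3LYP-D3(BJ)/def2-SVP. The calculation finds a barrier of 10.0 kcal/mol in electronic energy above the reactant at its lowest located minimum at ωB97M-V/def2-TZVP//B3LYP-D3(BJ)/def2-SVP in the gas phase.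

Does that number hold when only the way of taking the energy changes? Keeping the structures of the saddle point and of the minima on both sides as B3LYP-D3(BJ)/def2-SVP gave them, the barrier in electronic energy above the reactant at its lowest located minimum in the gas phase is 6.9 kcal/mol at B3LYP-D3(BJ)/def2-SVP, 8.8 kcal/mol at PBE0-D3(BJ)/def2-TZVP, 10.5 kcal/mol at ωB97X-D/6-311+G(d,p), 10.1 kcal/mol at ωB97X-D/def2-TZVP and 10.0 kcal/mol at ωB97M-V/def2-TZVP.

Each of these can also be set against the level that produced the structures, one at a time. In one comparison, going from B3LYP-D3(BJ)/def2-SVP to PBE0-D3(BJ)/def2-TZVP//B3LYP-D3(BJ)/def2-SVP, in electronic energy in the gas phase, raises the barrier, counted from the reactant at its lowest located minimum, by 1.9 kcal/mol. In a second, going from B3LYP-D3(BJ)/def2-SVP to ωB97X-D/6-311+G(d,p)//B3LYP-D3(BJ)/def2-SVP, in electronic energy in the gas phase, raises the barrier, counted from the reactant at its lowest located minimum, by 3.6 kcal/mol. In a third, going from B3LYP-D3(BJ)/def2-SVP to ωB97X-D/def2-TZVP//B3LYP-D3(BJ)/def2-SVP, in electronic energy in the gas phase, raises the barrier, counted from the reactant at its lowest located minimum, by 3.2 kcal/mol.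

What remains is the medium. Two solvents enter the calculation, each through two continuum models. For the first solvent, going from the gas phase to a conductor-like polarizable continuum model of acetonitrile at B3LYP-D3(BJ)/def2-SVP, in electronic energy, raises the barrier, counted from the reactant at its lowest located minimum, by 1.6 kcal/mol. With its second model, going from the gas phase to the SMD (solvation model based on density) continuum model of acetonitrile at B3LYP-D3(BJ)/def2-SVP, in electronic energy, raises the barrier, counted from the reactant at its lowest located minimum, by 2.0 kcal/mol. The other solvent comes next, and going from the gas phase to a conductor-like polarizable continuum model of toluene at B3LYP-D3(BJ)/def2-SVP, in electronic energy, moves the barrier, counted from the reactant at its lowest located minimum, by 0.9 kcal/mol, which counts as about the same. With its second model, going from the gas phase to the SMD (solvation model based on density) continuum model of toluene at B3LYP-D3(BJ)/def2-SVP, in electronic energy, moves the barrier, counted from the reactant at its lowest located minimum, by 0.9 kcal/mol, which counts as about the same.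

Where does the step lead, once the ring and the dinitrogen are apart?

The step shows a reaction energy in electronic energy between the minima at the two ends of the path at B3LYP-D3(BJ)/def2-SVP in the gas phase that comes to -33.4 kcal/mol.

The path has a reaction energy in electronic energy between the minima at the two ends of the path at ωB97M-V/def2-TZVP//B3LYP-D3(BJ)/def2-SVP in the gas phase that comes to -35.1 kcal/mol.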